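Student: In this fragmentation, where does the hydrogen go, and what does the molecule look like on the way over the top?

Tutor: Let us start at the reactant end, with every bond still as drawn. The molecule is `C=[C:5](/[N:2]=[N:9]\O)[CH:3](O)[CH3:6]`. C5 carries a terminal methylene group, the nitrogen N2 and the carbinol carbon C3. N2 is doubly bonded to N9, and N9 bears a hydroxyl group. C3 holds its own hydroxyl group and the methyl carbon C6, and H6 is one of the hydrogens on C6.

Now the product side: `O[CH:3]=[CH2:6]` and `C=[C:5]=[N:2][NH:9]O`. Comparing the drawings tells us what has to happen. C3-C5 breaks, and that splits the molecule into two fragments. C6-H6 breaks, and N9-H6 forms, so the hydrogen moves from the methyl carbon to the outer nitrogen. C3-C6 rises to a double bond, C5-N2 rises to a double bond, and N9-N2 drops to a single bond. Trace the atoms involved: H6, C6, C3, C5, N2, N9 and back to H6. At the transition state the reacting atoms form a ring of six atoms.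

That leaves open questions which the drawings cannot settle. Does the carbon skeleton come apart while the hydrogen is moving, or do these events have a sequence? Where on the path does the transition state lie? How high is the barrier?

Two conventions are needed for what comes next. For the energies, barriers are counted from the minimum at the reactant end of the path; unless something else is named they are given in electronic energy, in the gas phase, at B3LYP-D3(BJ)/def2-SVP. For the bonds, the bond orders are of Wiberg's kind, in the IAO basis.

Walk along the path and stop at a point in the opening part of the stretch. Look at three things there: the distance between C3 and C5, the grip of C6 on H6, and the gap between H6 and N9. In the calculation, 26% into the stretch of the path in which the bonds change, the electronic energy at B3LYP-D3(BJ)/def2-SVP in the gas phase stands at 39.7 kcal/mol above the minimum at the reactant end of the path; N9-H6 is 1.93 Å long (bond order 0.05), C6-H6 is 1.10 Å long (0.90), C3-C5 is 2.08 Å long (0.65).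

Keep the same three bonds in view and move on to the top of the profile. On its location, the transition state lies at 72% of the stretch of the path in which the bonds change. At that very place, 72% into the stretch of the path in which the bonds change, the electronic energy at B3LYP-D3(BJ)/def2-SVP in the gas phase stands at 62.9 kcal/mol above the minimum at the reactant end of the path; N9-H6 is 1.38 Å long (bond order 0.38), C6-H6 is 1.30 Å long (0.51), C3-C5 is 2.56 Å long (0.18). Set these lengths and bond orders beside those of the previous stop and read off for yourself what each bond has done.

Your question about sequence has a computed answer for the skeleton bond and the new bond to nitrogen: along the path C3-C5 changes before N9-H6. For the skeleton bond and the old bond to carbon, along the path C6-H6 lags behind C3-C5.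

What remains is the height. The profile we have been walking has a barrier in electronic energy above the minimum at the reactant end of the path at B3LYP-D3(BJ)/def2-SVP in the gas phase that comes to 62.9 kcal/mol. A single-point energy on the same geometries yields a barrier in electronic energy above the minimum at the reactant end of the path at ωB97M-V/def2-TZVP//B3LYP-D3(BJ)/def2-SVP in the gas phase that comes to 70.4 kcal/mol.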